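`C[C:5](N)([C:2](=O)O)[CH:8]=[C:9]=O`

The forecaster pictured the carboxyl carbon C2 bridging C5 and C9 at the transition state. That was its first thought on seeing the structures, and the remaining guesses were expected to come out of that image.

What the drawings give on their own. The reactant is `C[C:5](N)([C:2](=O)O)[CH:8]=[C:9]=O`. C5 is a quaternary carbon that bears a methyl group, an amino group, the carboxyl carbon C2 and the ketene arm through C8. C9 is the ketene carbon that carries the oxygen. The product is `C/[C:5](N)=[CH:8]\[C:9](=O)[C:2](=O)O`. Between the two drawings C2-C5 breaks and C2-C9 forms. C9-C8 drops to a single bond, and C5-C8 rises to a double bond. The four reacting atoms C2, C5, C8 and C9 make up a four-membered ring at the saddle point.

Now the forecaster's reasoning, kept short. The forecaster reasoned that the ketene carbon C9 would readily accept an incoming carbon. It thought that the amino lone pair on C5 could feed the developing C5-C8 double bond as C2-C5 loosened. The forecaster concluded that the transition state would be polarised, and it expected this to keep the barrier down for a carbon shift of this type. The forecaster judged the product to be much more stable than the reactant. With that and the bridging picture, it expected a central transition state. For the geometry, the forecaster pictured C2 closer to C5 than to C9, so the forming bond should be the longer of the two.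

On to the saddle point itself, geometry before anything else. The calculation gives lengths of 2.26 Å for C2-C5 and 2.06 Å for C2-C9 at the transition state. Set side by side: C2-C5 at the transition state, 2.26 Å, is longer than C2-C9, 2.06 Å. The guess that the forming bond would be the longer of the two did not hold.

A note to myself on definitions before using them: by bond order is meant the Wiberg bond order in the IAO basis, by charge the IAO charge, at B3LYP-D3(BJ)/def2-SVP on the data set's geometries. For the two bonds to the carboxyl carbon the calculation gives a bond order of 0.25 for C2-C5 at the transition state and a bond order of 0.36 for C2-C9. As shares of the change between reactant and product: C2-C5 has made 73% of its change in bond order, and C2-C9 has made 40% of its change in bond order. For the pair as a whole, the two forming and breaking bonds have made 56% of their change in bond order on average. The two bonds of the carbon backbone show a bond order of 1.54 for C9-C8 and a bond order of 1.05 for C5-C8. The charges on three ring carbons come out as a charge of 0.31 e on C2, a charge of 0.37 e on C9 and a charge of 0.26 e on C5.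

Now the energies, with the convention written down once: barriers are counted from the reactant as the data set optimised it on its own; unless something else is named they are given in electronic energy, in the gas phase, at B3LYP-D3/TZVP. The energies are the RGD1 data set's own, at B3LYP-D3/TZVP; the set assigned the saddle point to this reaction with a trained classifier and reports no path followed from it at a DFT level; bond orders and charges are ours, at B3LYP-D3(BJ)/def2-SVP on the data set's geometries. The data set lists this step in the opposite direction: the side told here as the reactant is the one that it lists as the product, and the barrier told here is counted from the data set's own energies of the saddle point and of that side.

For the carboxyl shift the calculation gives a barrier of 47.1 kcal/mol in electronic energy at B3LYP-D3/TZVP in the gas phase (above the reactant as the data set optimised it on its own). Between the two sides it gives a -13.6 kcal/mol reaction energy in electronic energy at B3LYP-D3/TZVP in the gas phase (between the molecules of the two sides, each as the data set optimised it on its own). For the way back there is a reverse barrier in electronic energy at B3LYP-D3/TZVP in the gas phase (above the product as the data set optimised it on its own) that comes to 60.7 kcal/mol.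

The verdicts, item by item, for later calibration. On the height of the barrier: the blind forecast of 30.0 kcal/mol for the barrier in electronic energy at B3LYP-D3/TZVP in the gas phase (above the reactant as the data set optimised it on its own) was 17.1 kcal/mol too low. On the position of the saddle point: the blind forecast that the transition state would be central holds: the saddle point is central. On the breaking bond: the blind forecast of 2.15 Å for C2-C5 at the transition state was 0.11 Å too short, which counts as a hit. On the forming bond: the forecast of 2.30 Å for C2-C9 was 0.24 Å too long.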